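Take the bonds to be made and broken, and read them off `C1CC([C:7](/[CH:3]=[CH:9]\[CH:8]=[CH2:2])=[O:4])C1>>C1CC([C:7]2=[CH:3][CH:9]=[CH:8][CH2:2][O:4]2)C1`. C2-O4 has to be made, and that is the one new bond. What has to be broken outright? Nothing: every other change in this step is a change of bond order.

Now look at the left-hand structure, `[CH2:2]=[CH:8]/[CH:9]=[CH:3]\[C:7](=[O:4])C1CCC1`. You see a chain of six atoms: O4, C7, C3, C9, C8, C2. It holds three double bonds, C7-O4, C9-C3 and C2-C8, and these alternate with single bonds along the chain. O4 is the oxygen of a ketone, C7 is its carbonyl carbon and carries the four-membered ring, and C2 is a methylene end. C7 and C8 stand cis across C9-C3. Joining C2 to O4 closes a six-membered ring.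

Now count the double bonds in the product, `[CH:9]1=[CH:8][CH2:2][O:4][C:7](C2CCC2)=[CH:3]1`. There are two. C3-C7 rises to a double bond, and C8-C9 rises to a double bond. C7-O4, C9-C3 and C2-C8 each drop to a single bond.

So what has the oxygen become? O4 now stands in the ring, bonded to two carbons, C2 and C7. Does any hydrogen travel? None does: C2 keeps two hydrogens, and C3, C8 and C9 keep one each. The four-membered ring is carried along unchanged, and neither structure has a formal charge on any atom. You can write the whole change with three curved arrows running round the six atoms. How high is the barrier for this step?

No structure was relaxed in a solvent: each number there rests on single points at the gas-phase geometries and is set against the gas phase; energies are electronic, at B3LYP-D3(BJ)/def2-SVP, the barrier counted from the minimum at the reactant end of the path; 0.5 kcal/mol or less counts as about the same. The calculation finds a barrier of 16.5 kcal/mol in the gas phase for this ring closure. The conductor-like model raises the barrier by 0.9 kcal/mol in acetonitrile and raises it by 0.4 kcal/mol in toluene: the second counts as about the same as in the gas phase. SMD raises the barrier by 0.3 kcal/mol in acetonitrile and lowers it by 0.1 kcal/mol in toluene: both count as about the same as in the gas phase. The two continuum models part most for acetonitrile: SMD gives a barrier 0.6 kcal/mol lower than the conductor-like model. The charges are IAO charges. The labelled atoms are the six of the chain, namely the carbonyl oxygen O4, the carbonyl carbon C7, the chain carbons C3, C9 and C8, and the methylene carbon C2; at them C2-O4 forms, C7-O4, C9-C3 and C2-C8 drop to single bonds, and C3-C7 and C8-C9 rise to double bonds. At the transition state the labelled atoms bear about as much charge, signs aside, as at the reactant end of the path. In every 100 steps computed alike whose labelled atoms bear about as much charge, signs aside, at the transition state, acetonitrile in the conductor-like model lowers the barrier in 54, raises it in 13 and leaves it about the same in 33: this step belongs to the 13 with the higher barrier; in SMD acetonitrile leaves this step's barrier about the same.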